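On seeing `C[C:7](=[C:2](N)[NH2:3])[CH:4](C)[CH3:8]`, the forecaster thought of a cyclic hydrogen transfer that expels methane. What can be read off the drawing before any number is asked for? H3 sits on N3, and the methyl carbon C8 sits on C4. Between them run C2 and C7. In the products `[H]/[N:3]=[C:2](N)/[C:7](C)=[CH:4]\C` and `[CH4:8]`, N3-H3 breaks, C4-C8 breaks and C8-H3 forms. The reacting atoms N3, C2, C7, C4, C8 and H3 close a ring of six atoms at the saddle point.

How high would the climb be? The forecaster reasoned that a hydrogen on nitrogen should be given up more readily than one on carbon. It reasoned that the second amino group on C2 would help the developing imine by conjugation. Against this, the forecaster argued that cutting a saturated carbon-carbon bond should be costly, and that a plain methyl carbon would be a poor taker of hydrogen. The barrier was therefore expected to be high, though it should lie somewhat under that of a pure hydrocarbon analogue.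

Where would the atoms stand at the top? The forecaster pictured the hydrogen roughly midway between its two partners, so that the bond to nitrogen should be clearly stretched. The bond from C4 to the methyl group was expected to be elongated beyond a normal single bond but still short of severed. The forecaster judged that bond making and bond breaking would be balanced and that the reaction energy would be small, so that the transition state should lie centrally on the path.

What has to be known to test this? The geometry of the saddle point comes before anything else. Is it a genuine saddle point? The optimised structure has a single imaginary frequency of 1193i cm-1. What moves in that mode? There C8-H3 makes up 53% of the stretching of the three forming and breaking bonds in the imaginary mode, and N3-H3 makes up 45% of the stretching of the three forming and breaking bonds in the imaginary mode. The hydrogen's starting position is N3-H3 measuring 1.01 Å at the reactant end of the path. The saddle point shows N3-H3 measuring 1.20 Å at the transition state. On this distance, the forecast of 1.35 Å for N3-H3 was 0.15 Å too long, which counts as a hit. Its new partner is the next thing to ask about, and the calculation finds C8-H3 measuring 1.52 Å. The hydrogen thus sits nearer to N3 than the forecaster's guess of roughly midway had placed it.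

Now the methyl group. The path starts with C4-C8 measuring 1.54 Å at the reactant end of the path. At the top the geometry has C4-C8 measuring 2.38 Å at the transition state. The forecast of 2.15 Å for C4-C8 was 0.23 Å too short.

Lengths alone do not say how far a bond has changed, and a second measure is needed. For what comes next, bond orders are Wiberg bond orders in the IAO basis and charges are IAO charges, at B3LYP-D3(BJ)/def2-SVP. By that measure C4-C8 has covered 67% of the way to its product bond order at the transition state, while N3-H3 has covered 39% of the way to its product bond order and C8-H3 has covered 35% of the way to its product bond order. A direct comparison of the two breaking bonds is available: the bond order of C4-C8 at the transition state, 0.33, is smaller than that of N3-H3, 0.56. What of the charge on the departing carbon? The reactant carries a charge of -0.37 e on C8 at the reactant end of the path, and the saddle point carries a charge of -0.62 e on C8 at the transition state. For the set of bonds as a whole, on average the three forming and breaking bonds stand at 47% of their change in bond order. As to the place of the saddle point on the path, the blind forecast that the transition state would be central holds: the transition state is central.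

The remaining question is the energy, and a convention has to be fixed for it: the level is ωB97M-V/def2-TZVP//B3LYP-D3(BJ)/def2-SVP in the gas phase and the energies are given in electronic energy, unless something else is named; a barrier is counted from the minimum at the reactant end of the path. How do the two ends of the path compare? Between them the computation yields a reaction energy in electronic energy between the minima at the two ends of the path at ωB97M-V/def2-TZVP//B3LYP-D3(BJ)/def2-SVP in the gas phase that comes to 7.0 kcal/mol. And how high is the top? A check with another functional gives a barrier of 64.8 kcal/mol in electronic energy above the minimum at the reactant end of the path at M06-2X/def2-TZVP//B3LYP-D3(BJ)/def2-SVP in the gas phase. The reference value is a barrier of 65.1 kcal/mol in electronic energy above the minimum at the reactant end of the path at ωB97M-V/def2-TZVP//B3LYP-D3(BJ)/def2-SVP in the gas phase. Set against that number, the blind forecast of 65.0 kcal/mol for the barrier in electronic energy above the minimum at the reactant end of the path at ωB97M-V/def2-TZVP//B3LYP-D3(BJ)/def2-SVP in the gas phase was 0.1 kcal/mol too low, which counts as a hit.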